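`[Cl:2][C:6][Cl:7].COC[C:5]#[CH:4]`

Two chlorine atoms, Cl2 and Cl7, sit on C6 of dichlorocarbene, `[Cl:2][C:6][Cl:7]`, and C6 carries no other substituent. The partner is `COC[C:5]#[CH:4]`, a terminal alkyne with a hydrogen on C4 and a methoxymethyl group on C5. The product is `COC[C:5]1=[CH:4][C@@:6]1([Cl:2])[Cl:7]`, a cyclopropene. The step drawn here, read from left to right, is an addition of a singlet carbene to an alkyne (a cyclopropene forms). C6 joins both alkyne carbons: C6-C4 and C6-C5 are the two new bonds, and a three-membered ring of C4, C5 and C6 closes. C4-C5, a triple bond in the alkyne, is the double bond of that ring. No bond is drawn as breaking. In the product, C6 is the saturated ring carbon, with four single bonds. The ring double bond carries the methoxymethyl group at C5 and the hydrogen at C4. Only the level of the energy changes: the geometries are those of B3LYP-D3(BJ)/def2-SVP; electronic energies in the gas phase are used throughout; by reaction energy is meant the difference between the separate, relaxed molecules of the two sides. This step's reaction energy is -69.9 kcal/mol at M06-2X/def2-TZVP and -66.9 kcal/mol at ωB97M-V/def2-TZVP: a shift of +3.0 kcal/mol. Among the 239 steps counted for this class, the median shift is +2.7 kcal/mol and eight of ten fall between +1.9 kcal/mol and +3.4 kcal/mol; this step, one of those counted, lies inside that span. On a further step of the class, add 2.7 kcal/mol to its reaction energy at M06-2X/def2-TZVP to estimate the one at ωB97M-V/def2-TZVP; the margin is 0.8 kcal/mol, as far as that span reaches from the median; such a margin covers the move from one level to the other and says nothing of the error left at the second. Applied to this step, the rule turns -69.9 kcal/mol into -67.2 kcal/mol (plus 2.7 kcal/mol); the value computed at ωB97M-V/def2-TZVP is -66.9 kcal/mol, 0.3 kcal/mol away, inside the margin.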